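In `COC(=O)[C:7]#[N+:8][S-:6].CC(=O)O[C:5]1=[CH:1]CCC1>>COC(=O)[C:7]1=[N:8][S:6][C@@H:1]2CCC[C@:5]12OC(C)=O`, the ester group sits on C7 and the acetoxy group sits on C5. C1 carries one hydrogen and shares its ring with C5. N8 stands between C7 and S6, with a formal positive charge on N8 and a formal negative charge on S6. I commit to the bonds. C7-C5 forms. S6-C1 forms. C5-C1 drops to a single bond. C7-N8 goes from triple to double as drawn. The product carries two fused five-membered rings. The step drawn here, read from left to right, is a 1,3-dipolar cycloaddition of a nitrile sulfide to an alkene.

How high should the climb be? The forecaster reasoned that the ester group would make C7 the electrophilic end of the dipole. It reasoned that S6 would be the soft, nucleophilic end. It thought that the acetoxy group would make C1 the nucleophilic carbon. The forecaster concluded that C1 with C7 would be the matched pairing. It judged the drawn pairing of C7 with C5 to be a mismatch. That mismatch should raise the barrier. The new substitution at C5 should add to it. The forecaster thought that the reactivity of nitrile sulfides would still keep the barrier in check.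

And the whole step? The forecaster reasoned that two new sigma bonds would outweigh one lost carbon-carbon pi bond and the weak bonding of the dipole. From a dipole so high in energy, the adduct should lie deep below the reactants. The weak carbon-sulfur bond and the ring fusion should hold that back somewhat, compared with an all-carbon case.

Now I go to the calculation. Energies are given in electronic energy at ωB97M-V/def2-TZVP//B3LYP-D3(BJ)/def2-SVP in the gas phase, unless something else is named, and a barrier is counted from the separated molecules. The saddle point has a barrier of 7.2 kcal/mol in electronic energy above the separated molecules at ωB97M-V/def2-TZVP//B3LYP-D3(BJ)/def2-SVP in the gas phase. The blind forecast of 16.0 kcal/mol for the barrier in electronic energy above the separated molecules at ωB97M-V/def2-TZVP//B3LYP-D3(BJ)/def2-SVP in the gas phase came out 8.8 kcal/mol too high.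

I keep those geometries and swap the method. On the geometries optimised at B3LYP-D3(BJ)/def2-SVP, the saddle point's and those of the minima on both sides, the barrier in electronic energy above the separated molecules in the gas phase comes to 2.2 kcal/mol at B3LYP-D3(BJ)/def2-SVP, 6.1 kcal/mol at M06-2X/6-31G(d), 2.3 kcal/mol at PBE0-D3(BJ)/def2-SVP, 6.3 kcal/mol at PBE0-D3(BJ)/def2-TZVP and 7.2 kcal/mol at ωB97M-V/def2-TZVP. One switch at a time now. In electronic energy in the gas phase, the change from B3LYP-D3(BJ)/def2-SVP to PBE0-D3(BJ)/def2-SVP//B3LYP-D3(BJ)/def2-SVP moves the barrier, counted from the separated molecules, by 0.1 kcal/mol, which counts as about the same. Then the same functional with the other basis set. In electronic energy in the gas phase, the change from B3LYP-D3(BJ)/def2-SVP to PBE0-D3(BJ)/def2-TZVP//B3LYP-D3(BJ)/def2-SVP raises the barrier, counted from the separated molecules, by 4.1 kcal/mol. One method remains. In electronic energy in the gas phase, the change from B3LYP-D3(BJ)/def2-SVP to M06-2X/6-31G(d)//B3LYP-D3(BJ)/def2-SVP raises the barrier, counted from the separated molecules, by 3.9 kcal/mol.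

Now I follow the step to its end. The step shows a -35.5 kcal/mol reaction energy in electronic energy between the minima at the two ends of the path at B3LYP-D3(BJ)/def2-SVP in the gas phase. It also shows a -49.6 kcal/mol reaction energy in electronic energy between the minima at the two ends of the path at ωB97M-V/def2-TZVP//B3LYP-D3(BJ)/def2-SVP in the gas phase. It has a -60.7 kcal/mol reaction energy in electronic energy between the separate, relaxed molecules of the two sides at ωB97M-V/def2-TZVP//B3LYP-D3(BJ)/def2-SVP in the gas phase. The blind forecast of -42.0 kcal/mol for the reaction energy in electronic energy between the separate, relaxed molecules of the two sides at ωB97M-V/def2-TZVP//B3LYP-D3(BJ)/def2-SVP in the gas phase came out 18.7 kcal/mol too high.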